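Structures as drawn. The hydroxymethyl member is `CC/[CH:6]=[N+:2](/C)[CH2-:8].C[C:9](CO)=[CH2:7]>>CC[C@H:6]1[N:2](C)[CH2:8][C@:9](C)(CO)[CH2:7]1`. The methoxy member has the same ylide, `[CH2-:8]/[N+:2](C)=[CH:6]\CC`, and takes `[CH2:7]=[C:9](C)OC` as its alkene. On the ylide, C6 carries an ethyl group, N2 carries a methyl group and C8 is a bare methylene end with the formal negative charge. On the alkene, C7 is a bare methylene end, and C9 carries a methyl group and the group that varies. Two bonds form, C6-C7 and C8-C9. The double bond between C7 and C9 drops to a single bond, as does the one between N2 and C6, and a ring of five atoms closes: C6, N2, C8, C9, C7.

The one change sits on C9, an atom that takes on a new bond. In the methoxy member, oxygen is bonded straight to C9. In the hydroxymethyl member, a saturated carbon stands between C9 and the oxygen.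

The forecaster reasoned that the ylide would be a strongly nucleophilic dipole feeding electrons into the empty orbital of the alkene. It reasoned that the methoxy group would push that orbital up and widen the gap to the dipole. The forecaster thought the hydroxymethyl group would be insulated from the double bond and would leave an almost ordinary terminal alkene. It argued that the hydroxyl could also offer a weak stabilizing contact. The forecaster expected the hydroxymethyl member to have the lower barrier, and it guessed a definite size for the gap.

Unless something else is named, an energy here is an electronic energy at ωB97M-V/def2-TZVP on geometries from B3LYP-D3(BJ)/def2-SVP in the gas phase and a barrier is counted from the separated molecules. The blind forecast that the hydroxymethyl member would have the lower barrier holds: the barrier in electronic energy above the separated molecules at ωB97M-V/def2-TZVP//B3LYP-D3(BJ)/def2-SVP in the gas phase for the hydroxymethyl member, 1.9 kcal/mol, is lower than that for the methoxy member, 9.4 kcal/mol. Now the size: the blind forecast of 2.5 kcal/mol for the gap by which the hydroxymethyl member would lie below the other, both barriers taken in electronic energy above the separated molecules at ωB97M-V/def2-TZVP//B3LYP-D3(BJ)/def2-SVP in the gas phase, came out 5.0 kcal/mol too small. Between the two members, the barrier in electronic energy above the separated molecules at ωB97M-V/def2-TZVP//B3LYP-D3(BJ)/def2-SVP in the gas phase of the hydroxymethyl member lies 7.5 kcal/mol below that of the methoxy member.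

On to the saddle points, each of them exo. Endo and exo go by the alkene's methyl group here, and not by the group that is varied. The group sits on C9. The next bond to look at is C8-C9: C8-C9 at the transition state of the methoxy member, 2.41 Å, is shorter than that bond at the transition state of the hydroxymethyl member, 2.51 Å. Then the other new bond: C6-C7 at the transition state of the hydroxymethyl member, 2.47 Å, is shorter than that bond at the transition state of the methoxy member, 2.51 Å.

By bond order is meant the Wiberg bond order in the IAO basis, at B3LYP-D3(BJ)/def2-SVP. C6-C7 and C8-C9 are about equally far along at the transition state of the hydroxymethyl member, and at the transition state of the methoxy member, C8-C9 and C6-C7 are about equally far along. Across the pair, the two members are about the same in the share of its change in bond order that C6-C7 has made and the share of its change in bond order that C8-C9 has made, all at the transition state. The transition state is early in both members.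

Where the step ends, in `CC[C@@H]1C[C@@](C)(CO)CN1C` and `CC[C@@H]1C[C@@](C)(OC)CN1C`: the reaction energy in electronic energy between the separate, relaxed molecules of the two sides at ωB97M-V/def2-TZVP//B3LYP-D3(BJ)/def2-SVP in the gas phase for the methoxy member, -66.0 kcal/mol, is higher than that for the hydroxymethyl member, -72.5 kcal/mol.

One more pair of barriers for later reference: the barrier in electronic energy above the separated molecules at B3LYP-D3(BJ)/def2-SVP in the gas phase for the methoxy member, 5.4 kcal/mol, is higher than that for the hydroxymethyl member, -1.4 kcal/mol.

And the C8-C9 distance at the transition state, does it go along with the barrier?

In this pair the lower barrier in electronic energy above the separated molecules at ωB97M-V/def2-TZVP//B3LYP-D3(BJ)/def2-SVP in the gas phase goes with the longer C8-C9 distance at the transition state.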